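How high is the barrier of the step `CN1c2ccc(N(C([C@@](OCC(F)(F)F)([NH+:5]3CCCC3)[O-:6])=O)Cc3ccccc3)cc2O[C@](C1)(C)CO.c1[c:4](=[O:9])[nH:10]ccc1>>O(CC(F)(F)F)[C@@]([OH:6])([N:5]1CCCC1)C(=O)N(Cc1ccccc1)c1ccc2N(C)C[C@](CO)(C)Oc2c1.c1cc[c:4]([OH:9])[n:10]c1`, and how long are O6-H10 and N10-H10 in the transition structure?

The forecaster saw the structures, the bonds that change, the level and the medium, and it saw no number of the calculation. In the substrate, one tetrahedral carbon bears both O6, with a formal negative charge, and N5, with a formal positive charge and H5. The same carbon also bears the trifluoroethoxy group and the amide carbonyl. In the pyridone, N10 carries H10 and C4 carries O9. In the products, O6 carries the former H10 and O9 carries the former H5. O6-H10 and H5-O9 form, while N5-H5 and N10-H10 break. In kind, the step is a proton relay through 2-pyridone which converts a zwitterionic tetrahedral adduct into the neutral form.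

The forecaster reasoned that the separated charges should make the substrate very unstable. It reasoned that neutralising them should release a great deal of energy. That release should outweigh the supposed cost of forming the hydroxy tautomer, which the forecaster mistook for the less favoured form, though as a free molecule in the gas phase it is slightly favoured. The forecaster pictured the two molecules in close contact in the reactants, with N10-H10 stretched toward O6. The motion of the heavy atoms closing the two contacts should then be the main cost of the barrier. The forecaster expected an early transition state, and it expected H10 to move before H5. H10 should therefore sit near the middle of the gap between N10 and O6, slightly closer to N10.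

Now to the height of the barrier. A neural network potential named OrbMol v2 supplied energies and coordinates. Barriers count from the starting minimum, in gas-phase free energy (Grimme's treatment of low modes, at 298 K and 1 atm); at the start of the path the molecules form a single complex.

This step has a barrier of 1.4 kcal/mol. The blind guess of 3.0 kcal/mol for the barrier ended up 1.6 kcal/mol too high. For the energy balance, the calculation yields a reaction energy of -0.8 kcal/mol, from start to end of the path, where the products remain together as one complex. At this level, and from complex to complex, that is a smaller release of energy than the forecaster's reasoning suggested. A single conformer and arrangement of the partners was followed, and a lower one is not ruled out.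

Next come the geometries, beginning with H5. The reactants show N5-H5 of length 1.04 Å at the start of the path and N10-H10 at 1.05 Å at the reactant end. For the bonds to H5, the computed structure shows N5-H5 at 1.09 Å in the transition structure and H5-O9 at 1.49 Å in the transition structure. The products have an H5-O9 length of 1.01 Å in the path's last minimum and O6-H10 at 0.99 Å at the path's product end.

Bond orders describe the same saddle point. GFN2-xTB yielded the bond orders, of Wiberg's kind. The bonds to H5 carry N5-H5 with a bond order of 0.70 in the transition state and H5-O9 with a bond order of 0.19. The bond between C4 and O9 in the pyridone appears as O9-C4 with a bond order of 1.38. The bonds to H10 carry N10-H10 with a bond order of 0.35 and O6-H10 with a bond order of 0.52.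

That leaves the two lengths asked about. On the nitrogen side of H10, the optimised structure has N10-H10 at 1.36 Å in the transition structure. The forecast of 1.22 Å for N10-H10 ended up 0.14 Å too short. On the oxygen side, the calculation places O6-H10 at 1.15 Å at the transition state. The guess of 1.30 Å for O6-H10 lay 0.15 Å too long. The potential was fitted to ωB97M-V/def2-TZVPD. A shift fitted to DFT on steps of this kind lowered the energy of the saddle point by three tenths of a kcal/mol.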